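I look at the groups on the reacting atoms before anything else. In `C/[CH:3]=[N+:6](/C)[O-:2]`, C3 carries a methyl group and a hydrogen, N6 carries a methyl group and the positive charge, and O2 carries the negative charge. C3 and N6 are joined by a double bond. In `C[C:1](C(F)(F)F)=[CH2:8]`, C1 carries a methyl group and a trifluoromethyl group, and C8 is a bare methylene end. C1 and C8 are joined by a double bond.

Now the whole step as drawn: `C/[CH:3]=[N+:6](/C)[O-:2].C[C:1](C(F)(F)F)=[CH2:8]>>C[C@H:3]1[N:6](C)[O:2][CH2:8][C@@:1]1(C)C(F)(F)F`.

As drawn, from left to right, this step is a 1,3-dipolar cycloaddition of a nitrone to an alkene.

I read the labels. C3-C1 forms and O2-C8 forms. C3-N6 drops to a single bond. C1-C8 drops to a single bond. The product holds a ring of five atoms: C3, N6, O2, C8 and C1.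

I settle the geometries next. The saddle point and the minima on both sides were optimised at B3LYP-D3(BJ)/def2-SVP, and every other level is a single point on those geometries. The saddle point is endo, and its reacting atoms form a ring of five atoms. Endo and exo go by the alkene's methyl group here, and not by its trifluoromethyl group.

Two questions are open. How high is the barrier at the geometry's own level? How far does that number differ from level to level?

I fix the convention now: here the level is B3LYP-D3(BJ)/def2-SVP in the gas phase, energies are told in electronic energy and a barrier is measured from the separated molecules, save where something else is named.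

The calculation starts me off with an 11.0 kcal/mol barrier at B3LYP-D3(BJ)/def2-SVP in the gas phase, in electronic energy, above the separated molecules. For the whole step I note a reaction energy of -26.1 kcal/mol at B3LYP-D3(BJ)/def2-SVP in the gas phase, in electronic energy, between the separate, relaxed molecules of the two sides.

That is my reference. I keep the geometries and change the level. Two of the remaining levels share a functional, and I take them one basis set after the other.

The first of them yields an 11.3 kcal/mol barrier at M06-2X/6-31G(d)//B3LYP-D3(BJ)/def2-SVP in the gas phase, in electronic energy, above the separated molecules. For the whole step I write down a reaction energy of -37.0 kcal/mol at M06-2X/6-31G(d)//B3LYP-D3(BJ)/def2-SVP in the gas phase, in electronic energy, between the separate, relaxed molecules of the two sides. I check it against my reference: going from B3LYP-D3(BJ)/def2-SVP to M06-2X/6-31G(d)//B3LYP-D3(BJ)/def2-SVP, in electronic energy in the gas phase, moves the barrier, counted from the separated molecules, by 0.3 kcal/mol: the two values count as about the same.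

On to the second basis set. Here I have an 18.0 kcal/mol barrier at M06-2X/def2-TZVP//B3LYP-D3(BJ)/def2-SVP in the gas phase, in electronic energy, above the separated molecules. The two sides of the reaction stand at a reaction energy of -28.0 kcal/mol at M06-2X/def2-TZVP//B3LYP-D3(BJ)/def2-SVP in the gas phase, in electronic energy, between the separate, relaxed molecules of the two sides. Again I check the reference: going from B3LYP-D3(BJ)/def2-SVP to M06-2X/def2-TZVP//B3LYP-D3(BJ)/def2-SVP, in electronic energy in the gas phase, raises the barrier, counted from the separated molecules, by 7.0 kcal/mol.

One level remains, and it brings another functional. I take a 13.2 kcal/mol barrier at ωB97X-D/def2-SVP//B3LYP-D3(BJ)/def2-SVP in the gas phase, in electronic energy, above the separated molecules. Beside it I put a reaction energy of -32.9 kcal/mol at ωB97X-D/def2-SVP//B3LYP-D3(BJ)/def2-SVP in the gas phase, in electronic energy, between the separate, relaxed molecules of the two sides. The last check against my reference is this: going from B3LYP-D3(BJ)/def2-SVP to ωB97X-D/def2-SVP//B3LYP-D3(BJ)/def2-SVP, in electronic energy in the gas phase, raises the barrier, counted from the separated molecules, by 2.2 kcal/mol.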